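Which bonds, between which labelled atoms, have to be made and broken in `CC(=O)OC[C:3](/[CH:1]=[CH:2]\[CH:9]=[CH:4]\C)=[C:5]=O>>CC(=O)OC[C:3]1=[CH:1][CH:2]=[CH:9][C@@H:4](C)[C:5]1=O`, and what barrier does the calculation give for this step?

The step drawn here, read from left to right, is a six-electron ring closure of a dienylketene to a cyclohexa-2,4-dienone. C5-C4 forms as the one new bond, and the drawing shows none that breaks. C5 is the central carbon of the ketene, double-bonded to its oxygen and to C3. C3 carries an acetoxymethyl group and is joined to C1 of the diene chain, in which C1-C2 and C9-C4 are drawn double and C2-C9 single. C4, the other end of that chain, bears a methyl group and one hydrogen. C5-C3 drops to a single bond, C3-C1 rises to a double bond, C1-C2 drops to a single bond, C2-C9 rises to a double bond, and C9-C4 drops to a single bond. The product `CC(=O)OC[C:3]1=[CH:1][CH:2]=[CH:9][C@@H:4](C)[C:5]1=O` holds a new six-membered carbon ring, closed by C5-C4, in which C5 is a ketone carbon and C4 is a stereocentre bearing its methyl group and hydrogen.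

Counted from the reactant at its lowest located minimum: electronic energies, gas phase, geometries from B3LYP-D3(BJ)/def2-SVP throughout. At B3LYP/def2-SVP this step's barrier is 10.8 kcal/mol, at B3LYP-D3(BJ)/def2-SVP 8.4 kcal/mol: a move by -2.4 kcal/mol. The class's own record, 115 steps computed alike: a median move of -2.0 kcal/mol, eight of ten from -3.6 kcal/mol to -1.0 kcal/mol: this step lies inside that span. Take the barrier at B3LYP/def2-SVP of a next step computed alike and add the median of its class; the barrier at B3LYP-D3(BJ)/def2-SVP should lie within 1.6 kcal/mol of that: eight of ten or more of the counted steps lay inside. Left as it stands, this step's 10.8 kcal/mol at B3LYP/def2-SVP lies 2.4 kcal/mol from its barrier at B3LYP-D3(BJ)/def2-SVP; once the median is added the distance is 0.4 kcal/mol (the sum: 8.8 kcal/mol): within the allowance. This step is not among the 115 steps counted.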